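The bonds to make and break stand labelled, by their heavy atoms, in the reaction as drawn: `COc1ccc([S@:3]([CH2:9][CH3:5])=[O:4])cc1>>[CH2:5]=[CH2:9].COc1ccc([S:3][OH:4])cc1`. As drawn, from left to right, this step is a sulfoxide syn elimination. One bond has to form, H5-O4, and two have to break, H5-C5 and C9-S3, while C5-C9 rises to a double bond and S3-O4 drops to a single bond. One molecule on the left gives two on the right. The starting molecule is built around one sulfur atom, S3, which the drawing gives a defined configuration. S3 carries three groups as drawn: the oxygen O4, an ethyl group through C9, and a six-membered benzene ring. The ring has a methoxy group at the position opposite S3, and neither the ring nor the methoxy group holds a bond that changes in this step. In the ethyl group, C9 is the methylene carbon bonded to S3, with two hydrogens of its own. C5 is the terminal methyl carbon, and H5 is one of its three hydrogens. Counted along the bonds as drawn, H5 and O4 stand four bonds apart, through C5, C9 and S3. All five of these atoms belong to the one molecule, so no partner has to be brought in. On the right, one product is ethene, new in its C5-C9 double bond, with two hydrogens on each carbon. The other is a sulfenic acid, in which O4 now bears the former H5 and S3 is left with O4 and the ring as its two neighbours. In this class one molecule passes through the saddle point; level, geometries and harmonic frequencies: B3LYP-D3(BJ)/def2-SVP, gas phase; both barriers count from the reactant at its lowest located minimum. The energy that vibrations keep at absolute zero, the zero-point energy, differs between starting point and saddle point: that difference is added. 24.3 kcal/mol in electronic energy, 20.4 kcal/mol with zero-point energy: a correction of -3.9 kcal/mol. Four in five of 66 counted reactions of the class show a correction from -4.3 kcal/mol to -3.6 kcal/mol, median -4.0 kcal/mol. Taking 4.0 kcal/mol off the electronic barrier of each of these reactions gave the one with zero-point energy to within 0.4 kcal/mol in at least four cases in five: the margin to keep. Here: 24.3 kcal/mol less 4.0 kcal/mol leaves 20.3 kcal/mol, against 20.4 kcal/mol computed: 0.1 kcal/mol apart, inside the margin. This step's electronic barrier is better taken from ωB97M-V/def2-TZVP, which on the same geometries gives 36.4 kcal/mol.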